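What could the forecaster see, and what not? It saw no number of the calculation, only the structures and the bonds that change. The step as drawn is `C[C:7](O)=[O:6].[H]/N=[C:3](\N)[N:8](C)N>>[H]/N=[C:3](\N)[O:6][C:7](C)(O)[N:8](C)N`. Here partner A is `C[C:7](=[O:6])O`, which bears O6 and C7, and partner B is `[H]/N=[C:3](\N)[N:8](C)N`, which bears C3 and N8.

The drawing alone settles a good deal. N8-C7 forms, C3-O6 forms, N8-C3 breaks, and C7-O6 drops to a single bond. So two bonds form and one breaks, and the reacting atoms N8, C7, O6 and C3 make up a ring of four atoms at the transition state. In the drawn adduct C7 carries a methyl group, a hydroxyl group, O6 and N8. C3 keeps its double bond to nitrogen and its amino group throughout.

The forecaster reasoned that a ring of four atoms would force poor angles at both carbons. It argued that breaking N8-C3 would cost conjugation around C3, and that the new C3-O6 bond would repay that cost only in part. It expected C7 to give up its carbonyl for an ordinary single bond to a weakly nucleophilic nitrogen. The forecaster concluded that the adduct should lie well above the separated molecules, and that the transition state should resemble it. It expected a late transition state, with N8-C3 clearly stretched beyond an ordinary single bond and N8-C7 somewhat shorter than that. It expected these same features to push the barrier up, and it named a figure.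

What has to be known first is whether a single passage links the two ends. The path runs in one stage, and the calculation locates a single imaginary frequency of 333i cm-1. Which motion carries that frequency? Of the stretching of the three forming and breaking bonds in the imaginary mode, C3-O6 makes up 83%.

The length of the new bond to the acid carbon is what a sceptic asks for next. The optimised structures have N8-C7 at 1.44 Å at the product end of the path and N8-C7 at 1.62 Å at the transition state. The forecast of 1.80 Å for N8-C7 is 0.18 Å longer than the calculated value.

Now the bond that has to go. Its two values are N8-C3 at 1.37 Å at the reactant end of the path and N8-C3 at 1.62 Å at the transition state. The forecast of 2.05 Å for N8-C3 is 0.43 Å longer than the calculated value. The remaining new bond shows C3-O6 at 1.33 Å at the product end of the path and C3-O6 at 1.76 Å at the transition state.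

Lengths alone do not say how far each bond has come, and a measure of bonding has to be named. By bond order is meant the Wiberg bond order in the IAO basis, by charge the IAO charge, at B3LYP-D3(BJ)/def2-SVP. In these terms, N8-C7 has covered 71% of the way to its product bond order at the transition state, C3-O6 has covered 41% of the way to its product bond order and N8-C3 has covered 38% of the way to its product bond order. The bond order of C3-O6 at the transition state, 0.47, is smaller than that of N8-C7, 0.72. The old carbonyl bond stands at a C7-O6 bond order of 1.09 at the transition state. On average the three forming and breaking bonds stand at 50% of their change in bond order, and the calculation adds a synchronicity of 0.79 at the transition state. The blind forecast that the transition state would be late does not hold: the transition state is central.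

Which way has charge moved by then? Partner B has given up 0.24 e of charge at the transition state, and partner A has taken up 0.24 e of charge at the transition state.

That leaves the energies, and the yardstick has to be named before any of them can be read. Unless something else is named, an energy here is an electronic energy at M06-2X/def2-TZVP on geometries from B3LYP-D3(BJ)/def2-SVP in the gas phase, and a barrier is counted from the separated molecules. The frontier orbitals come in here: the gap from the HOMO of partner B to the LUMO of partner A at B3LYP-D3(BJ)/def2-SVP, 6.2 eV, is smaller than the gap from the HOMO of partner A to the LUMO of partner B at B3LYP-D3(BJ)/def2-SVP, 8.6 eV.

What does it cost to bring each molecule into shape? Partner A demands 34.3 kcal/mol of electronic energy to distort partner A into its transition-state shape at B3LYP-D3(BJ)/def2-SVP in the gas phase. Partner B demands 37.4 kcal/mol of electronic energy to distort partner B into its transition-state shape at B3LYP-D3(BJ)/def2-SVP in the gas phase. Against these two costs stands an electronic interaction energy of -33.4 kcal/mol between the two distorted partners at the transition state at B3LYP-D3(BJ)/def2-SVP in the gas phase. The 34.3 kcal/mol of electronic energy to distort partner A, the 37.4 kcal/mol of electronic energy to distort partner B and the electronic interaction energy of -33.4 kcal/mol between them add up to the barrier of 38.3 kcal/mol in electronic energy above the separated molecules at B3LYP-D3(BJ)/def2-SVP in the gas phase.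

The last question is the height of the step itself, and the calculation gives a 39.6 kcal/mol barrier in electronic energy above the separated molecules at M06-2X/def2-TZVP//B3LYP-D3(BJ)/def2-SVP in the gas phase. The blind forecast of 42.0 kcal/mol for the barrier in electronic energy above the separated molecules at M06-2X/def2-TZVP//B3LYP-D3(BJ)/def2-SVP in the gas phase lies 2.4 kcal/mol over the calculated value.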